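`CC(C)=[C:8]=[C:2]=[C:6](C)[NH2:7]`

Two methyl groups sit on the carbon next to C8, and at the other end of the chain C6 carries one methyl group and an amino group, whose nitrogen is N7. The reaction as drawn is `CC(C)=[C:8]=[C:2]=[C:6](C)[NH2:7]>>CC(C)=[C:8]1[C-:2]=[C:6](C)[NH2+:7]1`. The class of this step gathers steps that start from one molecule, drawn from a public data set and recomputed at one level, in each of which, as here, a carbon-nitrogen bond forms and a carbon-carbon double bond becomes a single bond. For the class it counts which bonds change and which of them share an atom, nothing else in the molecule; no member has more than 10 non-hydrogen atoms. The reactant is an open chain of four carbons joined by three double bonds in a row, with the amino group at one end and a dimethyl-substituted carbon at the other. C8 and C2 are the two inner carbons of that chain, and each is bonded to chain carbons alone. N7 stands on C6, and C2 lies between C6 and C8, so the path from the nitrogen to C8 runs through two carbons. In the step the new bond N7-C8 forms, and C2-C8 drops to a single bond. That new bond closes a four-membered ring of N7, C8, C2 and C6. In the product N7 bears two hydrogens and a formal positive charge, with bonds to both C6 and C8. C2 bears a formal negative charge and a double bond to C6. C8 bears the dimethyl-substituted carbon outside the ring, by a double bond. B3LYP-D3(BJ)/def2-SVP, gas phase, for energies, geometries and harmonic frequencies alike; in this class one molecule passes through the saddle point, and both barriers count from the minimum at the reactant end of the path. The zero-point energy is the vibrational energy left at absolute zero; the saddle point's share less the starting point's is added to the electronic barrier. This step's barrier goes from 60.7 kcal/mol in electronic energy to 59.7 kcal/mol with zero-point energy: by -1.0 kcal/mol. In the 77 steps counted for this class the median correction is -2.0 kcal/mol, four in five from -2.7 kcal/mol to -1.3 kcal/mol; this step's correction lies over that range. With 2.0 kcal/mol taken off, the electronic barrier met the barrier with zero-point energy within 0.7 kcal/mol in at least four of five counted steps; the same serves for a further step of the class. Here: 58.7 kcal/mol with the median correction, 59.7 kcal/mol by the calculation: 1.0 kcal/mol apart, outside the margin.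

How often such an estimate holds was counted on some computed cases of the class; for further cases it may hold less often.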